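In `CC(C)O[C:1](=[O:9])[CH:10]=[C:7]=[O:5]` the ketene carbon C7 carries O5 and is joined to the methine carbon C10. On the other side of C10 stands C1, the carbon of an isopropyl ester group, and O9 is the carbonyl oxygen of that ester. In `C[CH:2]=[O:3]` the aldehyde carbon C2 bears a methyl group and a hydrogen, and its carbonyl oxygen is O3. The whole reaction is `CC(C)O[C:1](=[O:9])[CH:10]=[C:7]=[O:5].C[CH:2]=[O:3]>>CC(C)O[C:1]1=[CH:10][C:7](=[O:5])[O:3][C@H:2](C)[O:9]1`. As drawn, from left to right, this step is a [4+2] cycloaddition of an alpha-oxoketene with a carbonyl compound to a 1,3-dioxin-4-one. Two bonds form: O9-C2 and C7-O3. C2-O3 drops to a single bond, O9-C1 drops to a single bond, C10-C7 drops to a single bond, and C1-C10 rises to a double bond. The product `CC(C)OC1=CC(=O)O[C@H](C)O1` holds a six-membered ring with two oxygens in it.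

From the structures one would expect the ketene carbon C7 to be strongly electrophilic. The forecaster reasoned that O3 should attack C7 as the leading interaction, while O9 should close onto C2. It reasoned that the cumulated ketene was high in energy and highly reactive, and it judged the barrier above the separated molecules from that reactivity. The forecaster argued that the cumulene and the aldehyde pi bond would give way to two strong carbon-oxygen single bonds, and it expected a clearly exothermic step. It thought that the enol ether and the acetal of the new ring would give less stabilisation than an open ester.

How high, then, is the saddle point? Unless something else is named, an energy here is an electronic energy at ωB97M-V/def2-TZVP on geometries from B3LYP-D3(BJ)/def2-SVP in the gas phase, and a barrier is counted from the separated molecules. The calculation gives a 4.0 kcal/mol barrier in electronic energy above the separated molecules at ωB97M-V/def2-TZVP//B3LYP-D3(BJ)/def2-SVP in the gas phase. On the barrier, the blind forecast of 11.0 kcal/mol for the barrier in electronic energy above the separated molecules at ωB97M-V/def2-TZVP//B3LYP-D3(BJ)/def2-SVP in the gas phase was 7.0 kcal/mol too high.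

This figure is one of several for the same saddle point. Zero-point energy is the vibrational energy that a molecule retains even in its lowest vibrational state. That term leads to a 6.3 kcal/mol barrier in electronic energy with zero-point energy above the separated molecules at ωB97M-V/def2-TZVP//B3LYP-D3(BJ)/def2-SVP in the gas phase. Enthalpy gives a 5.4 kcal/mol barrier in enthalpy above the separated molecules at ωB97M-V/def2-TZVP//B3LYP-D3(BJ)/def2-SVP in the gas phase. The free energy comes to a 19.1 kcal/mol barrier in free energy (harmonic, 1 atm) above the separated molecules at ωB97M-V/def2-TZVP//B3LYP-D3(BJ)/def2-SVP in the gas phase. A separate treatment of the low modes yields a 19.4 kcal/mol barrier in free energy (low modes after Grimme, 1 atm) above the separated molecules at ωB97M-V/def2-TZVP//B3LYP-D3(BJ)/def2-SVP in the gas phase. A change of standard state then gives a 17.5 kcal/mol barrier in free energy (low modes after Grimme, 1 M) above the separated molecules at ωB97M-V/def2-TZVP//B3LYP-D3(BJ)/def2-SVP in the gas phase.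

From where is the climb counted? The separated molecules are one starting point, and the complex that the two partners form is another. From the complex, the saddle point stands at a 9.3 kcal/mol barrier in electronic energy above the complex of the two partners at ωB97M-V/def2-TZVP//B3LYP-D3(BJ)/def2-SVP in the gas phase. The free energy from that same minimum amounts to a 12.5 kcal/mol barrier in free energy (low modes after Grimme, 1 M) above the complex of the two partners at ωB97M-V/def2-TZVP//B3LYP-D3(BJ)/def2-SVP in the gas phase.

What remains is where the step leads. The path spans a -14.9 kcal/mol reaction energy in electronic energy between the minima at the two ends of the path at ωB97M-V/def2-TZVP//B3LYP-D3(BJ)/def2-SVP in the gas phase. The geometry method gives a -15.1 kcal/mol reaction energy in electronic energy between the minima at the two ends of the path at B3LYP-D3(BJ)/def2-SVP in the gas phase. The two sides differ by a -20.2 kcal/mol reaction energy in electronic energy between the separate, relaxed molecules of the two sides at ωB97M-V/def2-TZVP//B3LYP-D3(BJ)/def2-SVP in the gas phase. As for the energy of the whole step, the blind forecast of -22.0 kcal/mol for the reaction energy in electronic energy between the separate, relaxed molecules of the two sides at ωB97M-V/def2-TZVP//B3LYP-D3(BJ)/def2-SVP in the gas phase was 1.8 kcal/mol too low, which counts as a hit.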